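`CC(C)(C)[C@H:3]([O:8][CH:7]=[CH2:9])[CH:2]=[CH2:1]`

Two bonds carry this step: C9-C1 forms, and O8-C3 breaks. The starting material is `C=CO[C@H](C=C)C(C)(C)C`, or with its labels `CC(C)(C)[C@H:3]([O:8][CH:7]=[CH2:9])[CH:2]=[CH2:1]`. O8 links the carbon C3, which bears the tert-butyl group and a vinyl group, to a second vinyl group made of C7 and C9. The two methylene ends, C1 and C9, are the atoms that have to meet.

The remaining changes can be read off the drawn structures. C7-O8 rises to a double bond, which gives the aldehyde of the product. C3-C2 rises to a double bond as well. C9-C7 drops to a single bond, and C2-C1 drops to a single bond. What comes out is `CC(C)(C)/C=C/CCC=O`, an open chain with the alkene next to the tert-butyl group and the aldehyde at the other end.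

At the saddle point the reacting atoms form a ring of six atoms, and the calculation finds it as a chair. That saddle point and the minima on both sides were optimised at B3LYP-D3(BJ)/def2-SVP in the gas phase; the other levels are single points on these structures.

As somebody who wants to use such a number, I have plain questions. How high is the barrier? How much energy does the step give back? And how does the answer differ when the level of theory is changed?

A word on conventions: what follows is electronic energy at B3LYP-D3(BJ)/def2-SVP in the gas phase wherever nothing else is named, with each barrier counted from the reactant at its lowest located minimum.

With the geometry's own level, the step has a barrier in electronic energy above the reactant at its lowest located minimum at B3LYP-D3(BJ)/def2-SVP in the gas phase that comes to 25.6 kcal/mol. For the balance between the two sides the result is a reaction energy in electronic energy between the separate, relaxed molecules of the two sides at B3LYP-D3(BJ)/def2-SVP in the gas phase that comes to -15.7 kcal/mol.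

Now the same functional and basis set with the dispersion term left out. Here the step shows a barrier in electronic energy above the reactant at its lowest located minimum at B3LYP/def2-SVP//B3LYP-D3(BJ)/def2-SVP in the gas phase that comes to 26.8 kcal/mol. As for the shift, going from B3LYP-D3(BJ)/def2-SVP to B3LYP/def2-SVP//B3LYP-D3(BJ)/def2-SVP, in electronic energy in the gas phase, raises the barrier, counted from the reactant at its lowest located minimum, by 1.2 kcal/mol. The balance of the step is a reaction energy in electronic energy between the separate, relaxed molecules of the two sides at B3LYP/def2-SVP//B3LYP-D3(BJ)/def2-SVP in the gas phase that comes to -17.5 kcal/mol.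

Next the dispersion term is kept and the basis set is exchanged. The single points yield a barrier in electronic energy above the reactant at its lowest located minimum at B3LYP-D3(BJ)/6-31G(d)//B3LYP-D3(BJ)/def2-SVP in the gas phase that comes to 24.2 kcal/mol. Going from B3LYP-D3(BJ)/def2-SVP to B3LYP-D3(BJ)/6-31G(d)//B3LYP-D3(BJ)/def2-SVP, in electronic energy in the gas phase, lowers the barrier, counted from the reactant at its lowest located minimum, by 1.4 kcal/mol. Between the two sides lies a reaction energy in electronic energy between the separate, relaxed molecules of the two sides at B3LYP-D3(BJ)/6-31G(d)//B3LYP-D3(BJ)/def2-SVP in the gas phase that comes to -16.8 kcal/mol.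

One level remains, with another functional in that second basis set. It comes with a barrier in electronic energy above the reactant at its lowest located minimum at M06-2X/6-31G(d)//B3LYP-D3(BJ)/def2-SVP in the gas phase that comes to 32.4 kcal/mol, and for the two sides with a reaction energy in electronic energy between the separate, relaxed molecules of the two sides at M06-2X/6-31G(d)//B3LYP-D3(BJ)/def2-SVP in the gas phase that comes to -14.5 kcal/mol. Going from B3LYP-D3(BJ)/def2-SVP to M06-2X/6-31G(d)//B3LYP-D3(BJ)/def2-SVP, in electronic energy in the gas phase, raises the barrier, counted from the reactant at its lowest located minimum, by 6.9 kcal/mol.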